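`CC[C@H:6]1[CH:3]=[CH:4][O:9]1`

An ethyl group and one hydrogen sit on C6, the saturated ring carbon and stereocentre flanked by O9 and C3, in the step `CC[C@H:6]1[CH:3]=[CH:4][O:9]1>>CC/[CH:6]=[CH:3]/[CH:4]=[O:9]`. The step drawn here, read from left to right, is a four-electron ring opening of a 2H-oxete. The reactant is a four-membered ring of O9, C4, C3 and C6, in which C3 and C4, each bearing one hydrogen, share a double bond and O9 bridges C4 and C6. The product is an open-chain unsaturated aldehyde, with C4 as the aldehyde carbon and O9 as its carbonyl oxygen. On the product side, the ethyl group on C6 and the aldehyde group on C3 are drawn trans. O9-C6 breaks, and no atoms that were unbonded in the reactant are joined in the product. C3-C6 rises to a double bond, O9-C4 rises to a double bond, and C4-C3 drops to a single bond. The energies are electronic, in the gas phase; one set of geometries, optimised at B3LYP-D3(BJ)/def2-SVP, serves both levels; reaction energies are differences between the reactant and the product, each at its lowest located minimum. This step's reaction energy reads -29.2 kcal/mol at B3LYP-D3(BJ)/def2-SVP and -25.5 kcal/mol at ωB97M-V/def2-TZVP: a shift of +3.7 kcal/mol. Over 319 counted steps of this class, shifts run from +2.6 kcal/mol to +5.8 kcal/mol in eight cases of ten, with a median of +4.3 kcal/mol; this step is among those counted and lies inside that span. With a further step of this class in hand, the estimate of the reaction energy at ωB97M-V/def2-TZVP is the value at B3LYP-D3(BJ)/def2-SVP plus 4.3 kcal/mol; 1.7 kcal/mol is the margin, that span's farthest reach from its median; such a margin covers the move from one level to the other and says nothing of the error left at the second. For this step the rule yields -29.2 kcal/mol plus 4.3 kcal/mol, that is -24.9 kcal/mol, against -25.5 kcal/mol at ωB97M-V/def2-TZVP, a gap of 0.6 kcal/mol, inside the margin.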